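Two bonds are at stake in `COC(=O)c1ccc([S@:7](=O)[O:4][CH2:8][C:1]#[C:9]C)cc1>>COC(=O)c1ccc([S:7](=O)([C:9](C)=[C:1]=[CH2:8])=[O:4])cc1`: C9-S7 has to form and C8-O4 has to break. Check the drawing atom by atom. On the left, S7 carries the aromatic ring, one doubly bound oxygen and O4, and O4 is tied to the methylene carbon C8. C8 hangs on C1, and C1 is joined by a triple bond to C9, which bears the methyl group. On the right, S7 holds C9, O4 is doubly bound to S7, and C9, C1 and C8 form a chain with two double bonds. C1-C8 rises to a double bond, O4-S7 rises to a double bond, and the triple bond C9-C1 becomes a double bond. As drawn, from left to right, this step is a [2,3] rearrangement of a propargyl sulfinate to an allenyl sulfone. S7, O4, C8, C1 and C9 stand in a chain, so C9-S7 closes a ring of five reacting atoms at the saddle point.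

The saddle point and the minima on both sides were optimised at B3LYP-D3(BJ)/def2-SVP; every other level here is a single point on those geometries. What has to be known? How high is the saddle point? Where does the product lie against the reactant? And how far do these numbers differ from level to level?

Unless the sentence names something else, read every energy as electronic energy at B3LYP-D3(BJ)/def2-SVP in the gas phase and every barrier as measured from the reactant at its lowest located minimum. For the height, the calculation finds a barrier that comes to 33.6 kcal/mol in electronic energy above the reactant at its lowest located minimum at B3LYP-D3(BJ)/def2-SVP in the gas phase. For the two ends of the step, it finds a reaction energy of -0.4 kcal/mol in electronic energy between the reactant and the product, each at its lowest located minimum at B3LYP-D3(BJ)/def2-SVP in the gas phase.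

Those answers belong to one level, so they need testing at others. What comes from PBE0-D3(BJ)/def2-SVP, which shares its basis set with the geometry's own level? This single point yields a barrier that comes to 33.1 kcal/mol in electronic energy above the reactant at its lowest located minimum at PBE0-D3(BJ)/def2-SVP//B3LYP-D3(BJ)/def2-SVP in the gas phase. Beside it stands a reaction energy of -3.7 kcal/mol in electronic energy between the reactant and the product, each at its lowest located minimum at PBE0-D3(BJ)/def2-SVP//B3LYP-D3(BJ)/def2-SVP in the gas phase. Set against B3LYP-D3(BJ)/def2-SVP, PBE0-D3(BJ)/def2-SVP//B3LYP-D3(BJ)/def2-SVP moves the barrier, counted from the reactant at its lowest located minimum, by 0.5 kcal/mol: the two values count as about the same; both barriers are in electronic energy in the gas phase.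

One single point remains, which has a different functional and a different basis set. What does it give for the same saddle point? This single point yields a barrier that comes to 38.2 kcal/mol in electronic energy above the reactant at its lowest located minimum at M06-2X/6-311+G(d,p)//B3LYP-D3(BJ)/def2-SVP in the gas phase. Beside it stands a reaction energy of 0.9 kcal/mol in electronic energy between the reactant and the product, each at its lowest located minimum at M06-2X/6-311+G(d,p)//B3LYP-D3(BJ)/def2-SVP in the gas phase. Set against B3LYP-D3(BJ)/def2-SVP, M06-2X/6-311+G(d,p)//B3LYP-D3(BJ)/def2-SVP raises the barrier, counted from the reactant at its lowest located minimum, by 4.6 kcal/mol; both barriers are in electronic energy in the gas phase. Outside that comparison, ωB97M-V/def2-TZVP, which benchmarks usually find more accurate, gives this step a barrier of 32.4 kcal/mol and a reaction energy of -12.2 kcal/mol on the same geometries. In electronic energy the step is therefore downhill, not uphill.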